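In `CCOC(=O)[C:3]1=[CH:9][C@@H:1]([SiH3:5])[CH:8]=[CH:2]1>>CCOC(=O)[C:3]1=[CH:2][C@H:8]([SiH3:5])[CH:1]=[CH:9]1`, the silyl group with Si5 sits on C1, which also bears one hydrogen, and the ester group sits on C3. The step drawn here, read from left to right, is a [1,5]-sigmatropic shift of a silyl group around a cyclopentadiene ring. The ring has five carbon atoms, and in the reactant it runs C1, C9, C3, C2, C8 and back to C1. C1 is the only saturated ring carbon of the reactant: it carries four single bonds, to Si5, to hydrogen, to C9 and to C8, and it is a stereocentre as drawn. Both ring neighbours of C1 are alkene carbons, each with one hydrogen: C9 is doubly bonded to C3, and C8 is doubly bonded to C2. C3 carries the ester group, whose carbonyl carbon is attached directly to the ring, and C2 carries one hydrogen. Si5 bears three hydrogens besides its bond to C1. The ester group stands on neither C1 nor C8, the two atoms that exchange Si5; C3 is joined to C9 and to C2, the ring neighbours of those two atoms. One bond forms and one breaks: Si5-C8 forms and Si5-C1 breaks. Four ring bonds change as well: C1-C9 rises to a double bond, C2-C3 rises to a double bond, C8-C2 drops to a single bond and C3-C9 drops to a single bond. The ring bond between C1 and C8 is single on both sides as drawn. In the product, C8 is the saturated ring carbon and stereocentre, bearing Si5 and one hydrogen, while C1 is an alkene carbon with one hydrogen. Gas phase, electronic energies, barriers from the reactant at its lowest located minimum; the geometries come from B3LYP-D3(BJ)/def2-SVP. Between B3LYP/def2-SVP and B3LYP-D3(BJ)/def2-SVP this step's barrier moves by -0.4 kcal/mol: from 14.2 kcal/mol to 13.8 kcal/mol. The 212 steps of its class computed alike show -0.4 kcal/mol in the median for that change, eight of ten between -1.1 kcal/mol and +0.4 kcal/mol: this step lies inside that span. A small median move, -0.4 kcal/mol: on a next step of this class computed alike allow for 0.8 kcal/mol around the barrier at B3LYP/def2-SVP with the median added: so near the sum came to the barrier at B3LYP-D3(BJ)/def2-SVP in eight of ten or more of these steps. For this step too the sum came within the allowance: 13.8 kcal/mol, 0.0 kcal/mol from its barrier at B3LYP-D3(BJ)/def2-SVP.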